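`C[C@H:5](c1cccc(C#N)c1)/[CH:4]=[CH:2]\[CH:3]=[CH2:7]`

C5 carries four things: a methyl group, an aryl ring with a cyano group at the meta position, the hydrogen H5, and the chain through C4, C2 and C3 that ends in the methylene carbon C7. The step as drawn is `C[C@H:5](c1cccc(C#N)c1)/[CH:4]=[CH:2]\[CH:3]=[CH2:7]>>C/[C:5](c1cccc(C#N)c1)=[CH:4]/[CH:2]=[CH:3]\[CH3:7]`. The step drawn here, read from left to right, is a [1,5]-sigmatropic hydrogen shift. H5-C5 breaks and H5-C7 forms. C5-C4 rises to a double bond and C2-C3 rises to a double bond, while C4-C2 and C3-C7 each drop to a single bond. No bond of the aryl ring or the cyano group changes as drawn.

From the structures one would expect the step to need a compact bent arrangement of the diene and the migrating hydrogen. The forecaster reasoned that the methyl group and the aryl ring on C5 would weaken the breaking carbon-hydrogen bond. It reasoned that the aryl ring would begin to conjugate with the developing double bond at the transition state. The forecaster thought the methyl group would add mild help. The forecaster judged the meta cyano group to give only a small extra effect. The forecaster expected a barrier somewhat below that of the unsubstituted parent. The product should place the C5-C4 double bond in conjugation with the aryl ring. It should also trade a terminal alkene for a more substituted one. The forecaster expected a clearly downhill step overall.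

How high is the climb? For the numbers that follow, energies are given in electronic energy at ωB97M-V/def2-TZVP//B3LYP-D3(BJ)/def2-SVP in the gas phase and a barrier is counted from the reactant at its lowest located minimum, unless something else is named. The calculation puts the saddle point at a barrier of 38.0 kcal/mol in electronic energy above the reactant at its lowest located minimum at ωB97M-V/def2-TZVP//B3LYP-D3(BJ)/def2-SVP in the gas phase. The blind forecast of 33.0 kcal/mol for the barrier in electronic energy above the reactant at its lowest located minimum at ωB97M-V/def2-TZVP//B3LYP-D3(BJ)/def2-SVP in the gas phase came out 5.0 kcal/mol too low.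

The path has a starting point of its own at the minimum on its reactant end. From that minimum the saddle point stands at a barrier of 35.9 kcal/mol in electronic energy above the minimum at the reactant end of the path at ωB97M-V/def2-TZVP//B3LYP-D3(BJ)/def2-SVP in the gas phase.

Next keep the structures and change the level. In that comparison, one set of structures, the saddle point and the minima on both sides as optimised at B3LYP-D3(BJ)/def2-SVP, gives a barrier in electronic energy above the reactant at its lowest located minimum in the gas phase of 33.5 kcal/mol at B3LYP-D3(BJ)/def2-SVP, 34.4 kcal/mol at B3LYP-D3(BJ)/6-31G(d), 32.8 kcal/mol at PBE0-D3(BJ)/def2-TZVP, 37.5 kcal/mol at ωB97X-D/6-311+G(d,p) and 38.0 kcal/mol at ωB97M-V/def2-TZVP. Three comparisons with the level of the geometries can be made. To begin with, in electronic energy in the gas phase, the change from B3LYP-D3(BJ)/def2-SVP to B3LYP-D3(BJ)/6-31G(d)//B3LYP-D3(BJ)/def2-SVP moves the barrier, counted from the reactant at its lowest located minimum, by 0.9 kcal/mol: the two values count as about the same. Next, in electronic energy in the gas phase, the change from B3LYP-D3(BJ)/def2-SVP to PBE0-D3(BJ)/def2-TZVP//B3LYP-D3(BJ)/def2-SVP moves the barrier, counted from the reactant at its lowest located minimum, by 0.7 kcal/mol: the two values count as about the same. Finally, in electronic energy in the gas phase, the change from B3LYP-D3(BJ)/def2-SVP to ωB97X-D/6-311+G(d,p)//B3LYP-D3(BJ)/def2-SVP raises the barrier, counted from the reactant at its lowest located minimum, by 4.0 kcal/mol.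

Now to where the step leads. The step ends with a reaction energy of -5.6 kcal/mol in electronic energy between the minima at the two ends of the path at ωB97M-V/def2-TZVP//B3LYP-D3(BJ)/def2-SVP in the gas phase. The calculation adds a reaction energy of -6.8 kcal/mol in electronic energy between the minima at the two ends of the path at B3LYP-D3(BJ)/def2-SVP in the gas phase. A second count gives a reaction energy of -4.7 kcal/mol in electronic energy between the reactant and the product, each at its lowest located minimum at ωB97M-V/def2-TZVP//B3LYP-D3(BJ)/def2-SVP in the gas phase. The blind forecast of -7.0 kcal/mol for the reaction energy in electronic energy between the reactant and the product, each at its lowest located minimum at ωB97M-V/def2-TZVP//B3LYP-D3(BJ)/def2-SVP in the gas phase came out 2.3 kcal/mol too low.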